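`COC(=O)[CH:7]=[N+:6]=[N-:3].CC(C)[C:9]#[CH:8]`

C7 bears a methyl ester group and one hydrogen, and N6 links it to the end nitrogen N3. In the second molecule, C9 bears an isopropyl group and C8 one hydrogen. The reaction as drawn is `COC(=O)[CH:7]=[N+:6]=[N-:3].CC(C)[C:9]#[CH:8]>>COC(=O)[C@@H:7]1[N:6]=[N:3][C:9](C(C)C)=[CH:8]1`. The step drawn here, read from left to right, is a 1,3-dipolar cycloaddition of a diazo compound to an alkyne. Bonds C7-C8 and N3-C9 form, C7-N6 drops to a single bond, and C8-C9 drops to a double bond. The product `COC(=O)[C@H]1C=C(C(C)C)N=N1` holds a five-membered ring.

From the structures, the barrier should depend on how far the ester group lowers the frontier orbitals of the dipole. The forecaster reasoned that the orbital gap would stay open because the alkyne carries only an alkyl group. The forecaster argued that delocalisation into the ester should stabilise the diazo group and keep the barrier from being low. The forecaster reasoned that replacing a carbon-carbon pi bond and a carbon-nitrogen pi bond with two new single bonds would make the step exothermic.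

What follows is electronic energy at ωB97M-V/def2-TZVP on geometries from B3LYP-D3(BJ)/def2-SVP in the gas phase, with each barrier counted from the separated molecules, wherever nothing else is named. The saddle point stands at a 19.1 kcal/mol barrier at ωB97M-V/def2-TZVP//B3LYP-D3(BJ)/def2-SVP in the gas phase, in electronic energy, above the separated molecules. The blind forecast of 17.0 kcal/mol for the barrier in electronic energy above the separated molecules at ωB97M-V/def2-TZVP//B3LYP-D3(BJ)/def2-SVP in the gas phase was 2.1 kcal/mol too low.

Zero-point energy is the first correction, and it yields a 20.0 kcal/mol barrier at ωB97M-V/def2-TZVP//B3LYP-D3(BJ)/def2-SVP in the gas phase, in electronic energy with zero-point energy, above the separated molecules. Going from electronic energy to electronic energy with zero-point energy at B3LYP-D3(BJ)/def2-SVP in the gas phase moves the barrier, counted from the separated molecules, by 0.9 kcal/mol: the two values count as about the same. The enthalpy of activation is the heat content of the saddle point minus that of the separated molecules, with vibrational and thermal terms included. The corresponding figure is a 19.6 kcal/mol barrier at ωB97M-V/def2-TZVP//B3LYP-D3(BJ)/def2-SVP in the gas phase, in enthalpy, above the separated molecules. Going from electronic energy to enthalpy at B3LYP-D3(BJ)/def2-SVP in the gas phase moves the barrier, counted from the separated molecules, by 0.5 kcal/mol: the two values count as about the same. Free energy brings a 32.1 kcal/mol barrier at ωB97M-V/def2-TZVP//B3LYP-D3(BJ)/def2-SVP in the gas phase, in free energy (harmonic, 1 atm), above the separated molecules. Going from electronic energy to free energy (harmonic, 1 atm) at B3LYP-D3(BJ)/def2-SVP in the gas phase raises the barrier, counted from the separated molecules, by 13.0 kcal/mol. Grimme's treatment of the low modes gives a 33.2 kcal/mol barrier at ωB97M-V/def2-TZVP//B3LYP-D3(BJ)/def2-SVP in the gas phase, in free energy (low modes after Grimme, 1 atm), above the separated molecules. With harmonic modes and the other standard state, the calculation reaches a 30.2 kcal/mol barrier at ωB97M-V/def2-TZVP//B3LYP-D3(BJ)/def2-SVP in the gas phase, in free energy (harmonic, 1 M), above the separated molecules. The low-mode treatment on that standard state gives a 31.3 kcal/mol barrier at ωB97M-V/def2-TZVP//B3LYP-D3(BJ)/def2-SVP in the gas phase, in free energy (low modes after Grimme, 1 M), above the separated molecules.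

Now the level of theory. With the saddle point and the minima on both sides kept as optimised at B3LYP-D3(BJ)/def2-SVP, the barrier in electronic energy above the separated molecules in the gas phase comes to 15.3 kcal/mol at B3LYP-D3(BJ)/def2-SVP, 13.7 kcal/mol at B3LYP-D3(BJ)/6-31G(d), 16.7 kcal/mol at PBE0-D3(BJ)/def2-TZVP, 19.9 kcal/mol at ωB97X-D/6-311+G(d,p) and 19.1 kcal/mol at ωB97M-V/def2-TZVP. Each comparison starts from the level of the geometry. First, from B3LYP-D3(BJ)/def2-SVP to B3LYP-D3(BJ)/6-31G(d)//B3LYP-D3(BJ)/def2-SVP the barrier, counted from the separated molecules, falls by 1.6 kcal/mol; both barriers are in electronic energy in the gas phase. Next, from B3LYP-D3(BJ)/def2-SVP to PBE0-D3(BJ)/def2-TZVP//B3LYP-D3(BJ)/def2-SVP the barrier, counted from the separated molecules, rises by 1.4 kcal/mol; both barriers are in electronic energy in the gas phase. Finally, from B3LYP-D3(BJ)/def2-SVP to ωB97X-D/6-311+G(d,p)//B3LYP-D3(BJ)/def2-SVP the barrier, counted from the separated molecules, rises by 4.6 kcal/mol; both barriers are in electronic energy in the gas phase.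

The step leads on to the ring. The separated species show a reaction energy of -49.0 kcal/mol at ωB97M-V/def2-TZVP//B3LYP-D3(BJ)/def2-SVP in the gas phase, in electronic energy, between the separate, relaxed molecules of the two sides. The blind forecast of -42.0 kcal/mol for the reaction energy in electronic energy between the separate, relaxed molecules of the two sides at ωB97M-V/def2-TZVP//B3LYP-D3(BJ)/def2-SVP in the gas phase was 7.0 kcal/mol too high. The path has a reaction energy of -44.3 kcal/mol at ωB97M-V/def2-TZVP//B3LYP-D3(BJ)/def2-SVP in the gas phase, in electronic energy, between the minima at the two ends of the path. The geometry level gives a reaction energy of -39.8 kcal/mol at B3LYP-D3(BJ)/def2-SVP in the gas phase, in electronic energy, between the minima at the two ends of the path.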